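I begin with what the forecaster had in front of it. It had the structures and the list of bonds that change. It had the level and the medium. It had no number from the calculation, neither an energy nor a length. The drawing it worked from is this one: `N#CCS(=O)(=O)[N:9]=[S@:1](c1ccccc1)[CH2:3][CH3:5]>>[CH2:5]=[CH2:3].N#CCS(=O)(=O)[NH:9][S:1]c1ccccc1`

The step drawn here, read from left to right, is a syn elimination of a sulfilimine over five centres, the nitrogen taking the beta hydrogen, giving an alkene and a sulfenamide.

I read the drawing as it did. S1 carries the phenyl ring, N9 and the ethyl group, and the ethyl group is bonded to S1 through C3. N9 carries the sulfonyl group, and the sulfonyl group carries the cyanomethyl arm. H5 is bonded to C5. H5-N9 forms. H5-C5 breaks. C3-S1 breaks. C5-C3 rises to a double bond. S1-N9 drops to a single bond.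

Now its reasoning, step by step. The forecaster pictured N9 taking H5 from C5 in the same move that breaks C3-S1. It argued that the sulfonyl group and its cyanomethyl arm would draw on the lone pair of N9. It reasoned that N9 should then be less ready to take the proton, and that the barrier should go up. It judged that the ethyl group would offer only primary, unactivated hydrogens. The phenyl ring on sulfur was expected to help a little. The forecaster concluded that the balance would leave a barrier on the high side.

For the geometry it expected a fairly even passage, with H5 between carbon and nitrogen. It reasoned that a weaker proton acceptor should push the proton transfer somewhat forward. It expected H5-C5 to be clearly stretched and H5-N9 to be already contracted. It expected C3-S1 to be lengthened but still unbroken. The forecaster concluded that the transition state would be central.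

Now the calculation. I take the bond that loses the hydrogen. The reactant has H5-C5 measuring 1.10 Å at the reactant end of the path. The transition state has H5-C5 measuring 1.26 Å at the transition state. The forecast of 1.38 Å for H5-C5 is 0.12 Å longer than the calculated value.

Now the nitrogen side. The optimised structure has H5-N9 measuring 1.45 Å. The forecast of 1.32 Å for H5-N9 is 0.13 Å shorter than the calculated value. The end of the path has H5-N9 measuring 1.03 Å at the product end of the path.

Now the bond to sulfur. I start from C3-S1 measuring 1.84 Å at the reactant end of the path. I arrive at C3-S1 measuring 2.45 Å at the transition state.

The geometry is settled, and the energy comes next. How high is the pass? Unless something else is named, barriers are counted from the minimum at the reactant end of the path and given in electronic energy, in the gas phase, at PBE0-D3(BJ)/def2-SVP//B3LYP-D3(BJ)/def2-SVP. The two ends of the path are separated by a 1.9 kcal/mol reaction energy between the minima at the two ends of the path, in electronic energy at PBE0-D3(BJ)/def2-SVP//B3LYP-D3(BJ)/def2-SVP in the gas phase. For the climb itself, the calculation gives a barrier that comes to 26.5 kcal/mol above the minimum at the reactant end of the path, in electronic energy at PBE0-D3(BJ)/def2-SVP//B3LYP-D3(BJ)/def2-SVP in the gas phase. The blind forecast of 28.0 kcal/mol for the barrier in electronic energy above the minimum at the reactant end of the path at PBE0-D3(BJ)/def2-SVP//B3LYP-D3(BJ)/def2-SVP in the gas phase lies 1.5 kcal/mol over the calculated value and counts as a hit.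

One question remains: how far have the bonds come? The bond orders are of Wiberg's kind, in the IAO basis and the charges are IAO charges, at B3LYP-D3(BJ)/def2-SVP. On the hydrogen, I read an H5-C5 bond order of 0.55 at the transition state beside an H5-N9 bond order of 0.33. Among the heavy atoms, I read a C3-S1 bond order of 0.39 beside a C5-C3 bond order of 1.38.

Sulfur is worth a look too. S1 starts with a charge of 0.90 e on S1 at the reactant end of the path and then has a charge of 0.51 e on S1 at the transition state. C3 starts with a charge of -0.33 e on C3 at the reactant end of the path and then has a charge of -0.19 e on C3 at the transition state.

Now the progress of each bond. H5-N9 stands at 38% of its change in bond order. H5-C5 stands at 43% of its change in bond order. C3-S1 stands at 57% of its change in bond order. At the transition state, H5-N9 is less advanced than C3-S1. Along the path H5-C5 and H5-N9 change together. Along the path the bonds change in one stage. The three forming and breaking bonds have made 46% of their change in bond order on average at the transition state.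

On its place along the path, the blind forecast that the transition state would be central holds: the transition state is central. For steps of this kind the more reliable ωB97M-V/def2-TZVP puts the barrier about 10 kcal/mol higher than PBE0-D3(BJ)/def2-SVP does, which would make it about 36 kcal/mol for this step.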